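What could the forecaster see, and what not? It had the two drawn structures, `C=[C:1]([C:8](N)=O)[C:5](C)=[C:7](N)N` and `C=C=C(C)C(N)(N)C(N)=O`, the list of bonds that change, and the method and the medium to be used. It had no energy, no length and no bond order from any calculation.

What do the drawings alone settle? In the reactant the carboxamide carbon C8 is attached to C1. In the product it is attached to C7, the carbon that carries two amino groups. C8-C1 breaks and C8-C7 forms. C5, which bears the methyl group, lies between C1 and C7, so the reacting atoms C1, C5, C7 and C8 close a ring of four atoms at the transition state. In the product C1 is the middle carbon of an allene and C7 has four single bonds.

How did the forecast get from there to its guesses? The forecaster mistakenly reasoned that the two amino groups make C7 a nucleophilic carbon that could attack the carbonyl carbon C8, when in fact they make its neighbour C5 the nucleophilic carbon. On that mistaken premise it thought that the carbonyl oxygen could take up the incoming electron density, so that the shift would be partly ionic in character. The forecaster concluded that the barrier should therefore be easier to reach than that of a plain hydrocarbon shift. The forecaster judged that forming the allene and giving up the conjugation of diene and amide would make the step cost some energy overall. From this it expected a central transition state. Both partial bonds were expected to be long and close in length, and the forecaster thought that the new bond would still be slightly the longer one.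

What has to be known to begin with? The geometry, starting from the old bond as a reference: the optimised reactant has C8-C1 measuring 1.52 Å at the reactant end of the path. At the saddle point the same bond appears as C8-C1 measuring 2.05 Å at the transition state. On that distance, the forecast of 2.05 Å for C8-C1 came out exactly right, which counts as a hit.

And the bond to C7? The optimised saddle point has C8-C7 measuring 2.14 Å, and the same contact ends as C8-C7 measuring 1.56 Å at the product end of the path. The blind forecast of 2.15 Å for C8-C7 at the transition state came out 0.01 Å too long, which counts as a hit.

Lengths alone do not tell how much bonding has been exchanged, and a definition is needed for that: by bond order is meant the Wiberg bond order in the IAO basis, by charge the IAO charge, at B3LYP-D3(BJ)/def2-SVP. With it, C8-C1 has made 58% of its change in bond order at the transition state, and C8-C7 has made 36% of its change in bond order. Over both bonds, on average the two forming and breaking bonds stand at 47% of their change in bond order. As to where the saddle point lies along the change, the blind forecast that the transition state would be central holds: the transition state is central.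

What remains is the height, and that question needs a convention: energies are given in electronic energy at M06-2X/def2-TZVP//B3LYP-D3(BJ)/def2-SVP in the gas phase, unless something else is named, and a barrier is counted from the minimum at the reactant end of the path. How much does the product cost? The computed answer is a reaction energy of 18.7 kcal/mol in electronic energy between the minima at the two ends of the path at M06-2X/def2-TZVP//B3LYP-D3(BJ)/def2-SVP in the gas phase. How high is the climb to the four-atom ring? The calculation finds an 82.1 kcal/mol barrier in electronic energy above the minimum at the reactant end of the path at M06-2X/def2-TZVP//B3LYP-D3(BJ)/def2-SVP in the gas phase. For this quantity, the blind forecast of 32.0 kcal/mol for the barrier in electronic energy above the minimum at the reactant end of the path at M06-2X/def2-TZVP//B3LYP-D3(BJ)/def2-SVP in the gas phase came out 50.1 kcal/mol too low.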